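The oxazol-2-yl member: `C[C:10](=[O:4])[C:1](c1ncco1)=[C:8]=[O:6].CS(=O)(=O)/[N:7]=[CH:3]/C>>CS(=O)(=O)[N:7]1[C:8](=[O:6])[C:1](c2ncco2)=[C:10](C)[O:4][C@H:3]1C`. The difluoromethyl member: `C[C:10](=[O:4])[C:1](C(F)F)=[C:8]=[O:6].CS(=O)(=O)/[N:7]=[CH:3]/C>>CS(=O)(=O)[N:7]1[C:8](=[O:6])[C:1](C(F)F)=[C:10](C)[O:4][C@@H:3]1C`. One class holds both reactions shown: taken from left to right as drawn, either one is a [4+2] cycloaddition of an alpha-oxoketene with an imine to a 2,3-dihydro-1,3-oxazin-4-one.

Single change between the two: the group on C1. The oxazol-2-yl member has an oxazole ring there, attached through the ring carbon between its nitrogen and oxygen; the difluoromethyl member has a carbon bearing two fluorines and one hydrogen.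

Left-hand side, in each member: two separate molecules. One is the alpha-oxoketene, with C1 double-bonded to C8, C8 double-bonded to O6, and C1 also bonded to C10, which has a methyl group and a double bond to O4. The other is the imine: N7 double-bonded to C3, a methanesulfonyl group on N7, and a methyl group and a hydrogen on C3.

Right-hand side, in each member: one molecule, with a six-membered ring running O4, C3, N7, C8, C1, C10.

Bonds, same for both members: O4-C3 and C8-N7 are new. No pair of bonded atoms comes apart altogether. C10-C1 rises to a double bond, while O4-C10, C1-C8 and C3-N7 each drop to a single bond.

Position of the changed group: on C1 on both sides, so directly on an atom whose bonds change, with C10-C1 and C1-C8 both starting there. The new bonds end elsewhere: C8, one end of C8-N7, is bonded to C1, and O4, one end of O4-C3, is bonded to C10.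

The structures of reactants and products were optimised once, at B3LYP-D3(BJ)/def2-SVP, and both levels use them; both reaction energies are defined alike: the difference between the separate, relaxed molecules of the two sides, with the left-hand side subtracted; neither the kind of energy nor the medium changes: each number is an electronic reaction energy in the gas phase; lower means further towards the negative; at 1.0 kcal/mol or less apart, two reaction energies are too close to call. The oxazol-2-yl member has a reaction energy of -29.4 kcal/mol at B3LYP/def2-SVP, the difluoromethyl member one of -31.7 kcal/mol, so that the difluoromethyl member lies 2.3 kcal/mol lower. At B3LYP-D3(BJ)/def2-SVP the oxazol-2-yl member shows a reaction energy of -39.7 kcal/mol, the difluoromethyl member one of -41.9 kcal/mol: a difference of 2.2 kcal/mol, and the difluoromethyl member lies lower. The difluoromethyl member's reaction energy less the oxazol-2-yl member's equals the energy of an exchange on paper, in which the difluoromethyl member's reaction runs forwards and the oxazol-2-yl member's backwards. From B3LYP/def2-SVP to B3LYP-D3(BJ)/def2-SVP, -10.3 kcal/mol is the shift of the oxazol-2-yl member's reaction energy and -10.2 kcal/mol that of the difluoromethyl member's: the difference goes from -2.3 kcal/mol to -2.2 kcal/mol, a change of 0.1 kcal/mol. Within the class (40 counted pairs from 35 reactions), one reaction energy shifts by 10.1 kcal/mol and a pair's difference by 0.6 kcal/mol (median sizes); in eight pairs out of ten the difference changes by 1.1 kcal/mol at most; a lower member can be named at B3LYP/def2-SVP in 30 pairs: at B3LYP-D3(BJ)/def2-SVP the same member is lower in 27, the other in none, and the call is too close in 3; this pair was itself counted. Looking ahead to the next pair of this class, carry the difference at B3LYP/def2-SVP over unchanged; eight times out of ten the difference at B3LYP-D3(BJ)/def2-SVP lies within 1.1 kcal/mol of that; of the 30 ranked pairs the ranking survives in 27; for a single reaction energy the median shift is 10.1 kcal/mol, two times the difference's 0.6 kcal/mol or more; what is measured is the change of level, not the error of either level. This pair: a change of 0.1 kcal/mol in the difference, within the 1.1 kcal/mol that covers eight pairs in ten; at B3LYP/def2-SVP as at B3LYP-D3(BJ)/def2-SVP, the lower reaction energy belongs to the difluoromethyl member.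

How often such an estimate holds was counted on some computed cases of the class; for further cases it may hold less often.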